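Student: How does this ring give up its sulfur, and what does that cost?

Tutor: Begin with the drawing, `CCC(=O)[C:4]1=[CH:5][CH2:6][S:8](=O)(=O)[C:3]1(C)C>>CCC(=O)[C:4]([CH:5]=[CH2:6])=[C:3](C)C.O=[S:8]=O`. The reactant is a five-membered ring holding one sulfur and four carbons, and the sulfur carries two oxygens. C3 bears two methyl groups, C6 is a methylene end, and C4 bears the ketone group with its ethyl chain. Two bonds have to break, C6-S8 and C3-S8, and the drawing shows no new bond to another atom. In the drawn product C6-C5 rises to a double bond and C4-C3 rises to a double bond, while C5-C4 drops to a single bond.

The step drawn here, read from left to right, is a cheletropic loss of sulfur dioxide from a 3-sulfolene to a diene.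

C3 has its two methyl groups and C6 has only hydrogens, so the two sulfur bonds differ in their surroundings. Does one give way ahead of the other, or do they go as a pair? The two bonds start with C6-S8 at 1.84 Å at the reactant end of the path and C3-S8 at 1.88 Å. At the saddle point the calculation places them at 2.37 Å for C6-S8 and 2.39 Å for C3-S8 at the transition state.

How far has each bond come? Charges are IAO charges and bond orders are Wiberg bond orders in the IAO basis, at B3LYP-D3(BJ)/def2-SVP. The bond order of C6-S8 at the transition state, 0.30, and that of C3-S8, 0.29, are about the same. Along the path C3-S8 and C6-S8 change together, with a synchronicity of 0.99 at the transition state. The path runs in one stage.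

And where on the path does this structure stand? On average the two breaking bonds stand at 60% of their change in bond order at the transition state, and the saddle point is late. The carbon frame at that point carries a bond order of 1.42 for C6-C5 at the transition state, a bond order of 1.28 for C4-C3 and a bond order of 1.43 for C5-C4.

Does the sulfur keep its charge as it lets go? The calculation starts from a charge of 1.88 e on S8 at the reactant end of the path and arrives at a charge of 1.48 e on S8 at the transition state.

Now your question about the cost. For the energies, the setting, unless another is named: electronic energy, ωB97M-V/def2-TZVP//B3LYP-D3(BJ)/def2-SVP, the gas phase, with a barrier measured from the minimum at the reactant end of the path. The climb comes out as a barrier of 38.4 kcal/mol in electronic energy above the minimum at the reactant end of the path at ωB97M-V/def2-TZVP//B3LYP-D3(BJ)/def2-SVP in the gas phase.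

Where does the step end? The path closes with a reaction energy of 16.1 kcal/mol in electronic energy between the minima at the two ends of the path at ωB97M-V/def2-TZVP//B3LYP-D3(BJ)/def2-SVP in the gas phase.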